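`C/[CH:5]=[CH:9]/OC(F)(F)F.CC(C)[C:1](=[O:7])[O:6][OH:2]`

Notes to self on this step. Three bonds have to form, C5-O2, C9-O2 and H2-O7, and two have to break, O2-H2 and O2-O6. The reaction as drawn: `C/[CH:5]=[CH:9]/OC(F)(F)F.CC(C)[C:1](=[O:7])[O:6][OH:2]>>C[C@@H:5]1[C@@H:9](OC(F)(F)F)[O:2]1.CC(C)[C:1]([OH:7])=[O:6]`. The step drawn here, read from left to right, is an epoxidation of an alkene by a peracid (the Prilezhaev reaction).

Now the structures, one at a time. In `C/[CH:5]=[CH:9]/OC(F)(F)F` the carbon-carbon double bond joins C5 and C9; C5 bears the methyl group and C9 the trifluoromethoxy group. In `CC(C)[C:1](=[O:7])[O:6][OH:2]` the chain runs from C1 through O6 to O2, O2 carries H2, and O7 is the carbonyl oxygen on C1. O2 is the atom that changes hands: it parts from O6 and ends up bonded to both C5 and C9. The drawn product `C[C@H:5]1[O:2][C@@H:9]1OC(F)(F)F` has a three-membered ring of two carbons and one oxygen. H2 goes over from O2 to O7. That leaves `CC(C)[C:1](=[O:6])[OH:7]`, where O7 carries the former H2 and O6 is the carbonyl oxygen. C1-O7 drops to a single bond and O6-C1 rises to a double bond. C5-C9 drops to a single bond as well.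

Ground rules for everything below. The level is B3LYP-D3(BJ)/def2-SVP in the gas phase and the energies are given in electronic energy, unless something else is named; a barrier is counted from the complex of the two partners. The charges are IAO charges and the bond orders are of Wiberg's kind, in the IAO basis. Three things are open here: the place of the transition state, its height, and the order of the bond changes.

Where does the transition state lie? In the calculation, the transition state is reached at 41% of the stretch of the path in which the bonds change. Watch O2 there, along with C5, C9, H2 and O6. On the computed path, 41% into the stretch of the path in which the bonds change, the electronic energy at B3LYP-D3(BJ)/def2-SVP in the gas phase stands at 19.9 kcal/mol above the complex of the two partners; C5-O2 is 2.06 Å long (bond order 0.32), C9-O2 is 2.04 Å long (0.30), H2-O7 is 1.57 Å long (0.18), O2-H2 is 1.02 Å long (0.68), O2-O6 is 1.87 Å long (0.49).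

How high is that point? The calculation finds a barrier of 19.9 kcal/mol at B3LYP-D3(BJ)/def2-SVP in the gas phase, in electronic energy, above the complex of the two partners. Beside it stands a barrier of 29.4 kcal/mol at ωB97M-V/def2-TZVP//B3LYP-D3(BJ)/def2-SVP in the gas phase, in electronic energy, above the complex of the two partners.

How far have the bond changes come at the transition state overall? Judged by how far the bond changes have come at the transition state, 29% on average (under 40% early, over 60% late), the transition state is early; the per cent of the stretch says where it lies on the way, which is another measure.

Do the bonds change together or one after the other? Along the path C5-O2 and C9-O2 change together, and along the path H2-O7 and O2-H2 change together. Next, O2-O6 against the pair on H2. Along the path H2-O7 lags behind O2-O6, and along the path O2-H2 lags behind O2-O6. Now the bonds one by one, with O2-O6 to start. O2-O6 is half changed at 41% of the stretch of the path in which the bonds change. Then the two bonds on the ring carbons. C5-O2 is half changed at 53% of that stretch, and C9-O2 is half changed at 58% of that stretch. Then the pair on H2. H2-O7 is half changed at 73% of that stretch, and O2-H2 is half changed at 74% of that stretch. Along the path the bonds change in one stage.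

Look again at O2-O6 and H2-O7. Then, on this path, 96% into the stretch of the path in which the bonds change, the electronic energy at B3LYP-D3(BJ)/def2-SVP in the gas phase stands at 30.4 kcal/mol below the complex of the two partners; C5-O2 is 1.58 Å long (bond order 0.85), C9-O2 is 1.56 Å long (0.85), H2-O7 is 1.00 Å long (0.71), O2-H2 is 1.62 Å long (0.15), O2-O6 is 2.31 Å long (0.02). The point at 96% of that stretch is not the path's end: its energy stands 23.0 kcal/mol above the minimum at the product end of the path. The whole step carries a -53.4 kcal/mol reaction energy at B3LYP-D3(BJ)/def2-SVP in the gas phase, in electronic energy, between the minima at the two ends of the path.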